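The bonds to be broken and made in `FC(F)(F)[C:4]1=[C:10](Oc2ccccc2)[C:5](=[O:2])[C:1](=[O:6])[O:8]1>>[O+:6]#[C-:1].FC(F)(F)[C:4](=[O:8])[C:10](Oc1ccccc1)=[C:5]=[O:2]` all lie in one ring and on its two carbonyl oxygens: O8-C1 and C1-C5 break, and the other changes are changes of order between atoms already joined. The step drawn here, read from left to right, is a loss of carbon monoxide from a furan-2,3-dione to an alpha-oxoketene.

The reactant, `[O:6]=[C:1]1[O:8][C:4](C(F)(F)F)=[C:10](Oc2ccccc2)[C:5]1=[O:2]`, is a five-membered ring of four carbon atoms and one oxygen atom. Read round the ring, O8 is bound to C1, C1 to C5, C5 to C10, C10 to C4, and C4 back to O8. C1 carries the carbonyl oxygen O6 and is bonded to the ring oxygen O8 as well as to C5. C5 carries the carbonyl oxygen O2, so the two carbonyl carbons C1 and C5 are neighbours. C4 and C10 are the two ends of the ring's carbon-carbon double bond. C4 bears the trifluoromethyl group as well as O8, and C10 bears a phenoxy group, attached through its oxygen, as well as C5. None of the ring atoms bears a hydrogen.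

Breaking O8-C1 and C1-C5 takes C1 and O6 out of the ring as one diatomic molecule, `[C-:1]#[O+:6]`. C1-O6, drawn as a double bond in the reactant, is drawn as a triple bond in that product, with a formal positive charge on O6 and a formal negative charge on C1. The atoms left behind form an open chain running O8, C4, C10, C5, O2, which is the second product, `[O:2]=[C:5]=[C:10](Oc1ccccc1)[C:4](=[O:8])C(F)(F)F`. O8-C4 rises to a double bond, so O8 ends as a carbonyl oxygen on C4. C10-C4 drops to a single bond. C5-C10 rises to a double bond, and C5 is then the central carbon of a cumulated unit, doubly bonded to both C10 and O2. The reactant side thus holds one molecule and the product side two. The trifluoromethyl group stays on C4 and the phenoxy group stays on C10.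

At B3LYP-D3(BJ)/def2-SVP in the gas phase: electronic energies, counted from the minimum at the reactant end of the path; a bond's progress is the share made of its change in Wiberg bond order between the path's two ends. 27.6 kcal/mol up to the saddle point, +19.0 kcal/mol from end to end of the path. The saddle point in numbers: O8-C1 2.17 Å (bond order 0.19) and C1-C5 2.05 Å (bond order 0.38). On the mean the two breaking bonds have come 69% of their way at the saddle point; the 158 steps of its class computed alike show a median of 69%, eight of ten between 65% and 74%: this step lies inside that span. Cut in two at their median reaction energy, +18.8 kcal/mol, these steps part so: the less uphill half has its saddle points at a median of 67%, the other half at 72%: in this class the bonds have come less far at the saddle points of the less uphill steps; this step is of the more uphill half. Its class beside two others computed alike, in the order of their median reaction energies; each gives that median and the median of how far the bonds have come at the saddle points: 46 steps of the kind a 1,3-dipolar cycloaddition of a nitrile ylide to an alkyne: -91.5 kcal/mol, 16%; 251 steps of the kind a [2+2] cycloaddition of two ketenes to a 4-alkylidene beta-lactone (the diketene type): -30.8 kcal/mol, 33%; this step's own class, 158 steps: +18.8 kcal/mol, 69%. In 78 of every 100 steps of this step's class the bond that stands in O8-C1's place is further along at the saddle point than the one in C1-C5's, in 0 the other way round; in 22 the two are level or no call can be made; in this step O8-C1 is the further along. Within 5 points of the median of this step's class: there lie eight of ten or more of its steps, and so much a next step of the class has to allow for; less far the less uphill that next step is.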